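`CS[C:7](=[S:1])[O:5][c:9]1cccc(-c2ccccc2Cl)c1`

Let us begin with what stays the same in both reactions. Each has a carbon, C7, carrying a methylthio group, with S1 doubly bonded to it and O5 singly bonded, and O5 leads on to the ring carbon C9. Here is the 2-chlorophenyl member on the board: `CS[C:7](=[S:1])[O:5][c:9]1cccc(-c2ccccc2Cl)c1>>CS[C:7]([S:1][c:9]1cccc(-c2ccccc2Cl)c1)=[O:5]`. And here is the trifluoroacetyl member: `CS[C:7](=[S:1])[O:5][c:9]1cccc(C(=O)C(F)(F)F)c1>>CS[C:7]([S:1][c:9]1cccc(C(=O)C(F)(F)F)c1)=[O:5]`. Reading across the arrow in both, C9-S1 forms and C9-O5 breaks. O5-C7 rises to a double bond, and C7-S1 drops to a single bond.

What differs is one group on the ring, a 2-chlorophenyl group in one member and a trifluoroacetyl group in the other. It stands meta to C9, on a ring carbon that gains and loses no bond, and that carbon is not next to C9 either. Two plain questions, then. What does a group at that distance do to the barrier? And what, if anything, does it do to the transition state?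

Take the barrier. For the energies, unless something else is named, barriers are counted from the minimum at the reactant end of the path and given in electronic energy, in the gas phase, at ωB97M-V/def2-TZVP//B3LYP-D3(BJ)/def2-SVP. The 2-chlorophenyl member has a 41.6 kcal/mol barrier in electronic energy above the minimum at the reactant end of the path at ωB97M-V/def2-TZVP//B3LYP-D3(BJ)/def2-SVP in the gas phase for the 2-chlorophenyl member. The trifluoroacetyl member comes to a 40.6 kcal/mol barrier in electronic energy above the minimum at the reactant end of the path at ωB97M-V/def2-TZVP//B3LYP-D3(BJ)/def2-SVP in the gas phase for the trifluoroacetyl member. Side by side, the barrier in electronic energy above the minimum at the reactant end of the path at ωB97M-V/def2-TZVP//B3LYP-D3(BJ)/def2-SVP in the gas phase of the trifluoroacetyl member lies 1.1 kcal/mol below that of the 2-chlorophenyl member.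

Now we turn to the transition state of each member. A word on terms: charges are IAO charges and bond orders are Wiberg bond orders in the IAO basis, at B3LYP-D3(BJ)/def2-SVP. The group stands on the ring that holds C9, and C9 is the atom with both drawn bond changes. The bonds to ask about are C9-O5, the one that breaks, and then C9-S1, the one that forms. How do these two stand against each other at the saddle point? In the calculation, C9-O5 and C9-S1 are about equally far along at the transition state of the trifluoroacetyl member. We look across the pair now, at the lengths of those bonds and the charges on C9, O5 and S1. The two members are about the same in the C9-S1 distance, the C9-O5 distance, the charge on C9, the charge on O5 and the charge on S1, all at the transition state.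

Where on the path does the saddle point lie? The transition state is central in both members. And where does the step end? The reaction energy in electronic energy between the minima at the two ends of the path at ωB97M-V/def2-TZVP//B3LYP-D3(BJ)/def2-SVP in the gas phase for the 2-chlorophenyl member, -14.8 kcal/mol, and that for the trifluoroacetyl member, -14.9 kcal/mol, are about the same.

One last look goes to the method that supplied the geometries, for us to set beside the two barriers we began with. The 2-chlorophenyl member has a 40.6 kcal/mol barrier in electronic energy above the minimum at the reactant end of the path at B3LYP-D3(BJ)/def2-SVP in the gas phase for the 2-chlorophenyl member. The trifluoroacetyl member has a 39.4 kcal/mol barrier in electronic energy above the minimum at the reactant end of the path at B3LYP-D3(BJ)/def2-SVP in the gas phase for the trifluoroacetyl member.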